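`F[C:9]([CH:7]=[CH2:1])=[CH2:5].O=C1C=CC(=O)[CH:4]=[C:8]1Br`

Which quantity moves along with the barrier when the group on C9 changes? I start with the fluoro member, `F[C:9]([CH:7]=[CH2:1])=[CH2:5].O=C1C=CC(=O)[CH:4]=[C:8]1Br>>O=C1C=CC(=O)[C@@H:4]2[CH2:1][CH:7]=[C:9](F)[CH2:5][C@:8]12Br`. Two molecules meet: the diene `C=CC(=C)F` and the bromine-bearing ring `O=C1C=CC(=O)C(Br)=C1`. The ring stays the same in all four members. The other dienes are `C=CC(=C)C(F)(F)F`, `C=CC(=C)OC` and `C=CC(=C)Cl`.

The bond changes are shared. Two bonds form: C1-C4 and C5-C8. C1 and C5 are the two ends of the diene. C4 carries a hydrogen, and C8 carries the bromine. C7-C9 rises to a double bond. C1-C7, C9-C5 and C4-C8 each drop to a single bond. At the transition state the reacting atoms form a ring of six atoms. The drawn product has a new six-membered ring, with its double bond between C7 and C9.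

Now the difference. It sits on C9, an inner carbon of the diene. C9 is bonded directly to C5, and C1 lies two bonds from C9, through C7. The group therefore stands next to the end that meets the bromine-bearing carbon. I sort the members by the atom attached to C9. The fluoro and chloro members put a single halogen atom there. The methoxy member puts an oxygen there. The trifluoromethyl member puts a carbon there.

How high is each climb? I fix the convention before any energy: the level is ωB97M-V/def2-TZVP//B3LYP-D3(BJ)/def2-SVP in the gas phase and the energies are given in electronic energy, unless something else is named; a barrier is counted from the separated molecules. The members are compared by their exo transition states, and the endo ones are left out. In rising order of the barrier in electronic energy above the separated molecules at ωB97M-V/def2-TZVP//B3LYP-D3(BJ)/def2-SVP in the gas phase: the methoxy member, 16.9 kcal/mol, and the trifluoromethyl member, 16.9 kcal/mol, about the same; the chloro member, 18.0 kcal/mol, and the fluoro member, 18.4 kcal/mol, about the same. The series has a range of 1.5 kcal/mol between the lowest and the highest value of the barrier in electronic energy above the separated molecules at ωB97M-V/def2-TZVP//B3LYP-D3(BJ)/def2-SVP in the gas phase in the series.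

Next I turn to the bonds at the saddle point. Bond orders are Wiberg bond orders in the IAO basis, at B3LYP-D3(BJ)/def2-SVP. Where on the path does it stand? The transition state is early in all four members.

I take the methoxy member now. C1-C4 has covered 37% of the way to its product bond order at the transition state of the methoxy member, and C5-C8 has covered 38% of the way to its product bond order. C5-C8 and C1-C4 are about equally far along at the transition state of the methoxy member. The trifluoromethyl member comes next. C1-C4 has covered 41% of the way to its product bond order at the transition state of the trifluoromethyl member, and C5-C8 has covered 30% of the way to its product bond order.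

How evenly do the bonds change across the series? The calculation gives a synchronicity of 1.00 at the transition state of the methoxy member and a synchronicity of 0.90 at the transition state of the chloro member. Beside these stand a synchronicity of 0.90 at the transition state of the fluoro member and a synchronicity of 0.85 at the transition state of the trifluoromethyl member.

I move on to the energy between the two sides. I write down a reaction energy for the fluoro member of -45.9 kcal/mol in electronic energy between the separate, relaxed molecules of the two sides at ωB97M-V/def2-TZVP//B3LYP-D3(BJ)/def2-SVP in the gas phase. Then comes a reaction energy for the trifluoromethyl member of -48.7 kcal/mol in electronic energy between the separate, relaxed molecules of the two sides at ωB97M-V/def2-TZVP//B3LYP-D3(BJ)/def2-SVP in the gas phase. Beside it I put a reaction energy for the methoxy member of -47.0 kcal/mol in electronic energy between the separate, relaxed molecules of the two sides at ωB97M-V/def2-TZVP//B3LYP-D3(BJ)/def2-SVP in the gas phase. I also note a reaction energy for the chloro member of -46.9 kcal/mol in electronic energy between the separate, relaxed molecules of the two sides at ωB97M-V/def2-TZVP//B3LYP-D3(BJ)/def2-SVP in the gas phase.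

Does the reaction energy go along with the barrier here?

Among the four members, in every pair that differs in both, the lower barrier in electronic energy above the separated molecules at ωB97M-V/def2-TZVP//B3LYP-D3(BJ)/def2-SVP in the gas phase goes with the lower reaction energy between the separate, relaxed molecules of the two sides; in one further pair the barrier differs though the reaction energy does not.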